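Exam question: when `C=CN=[N+]=[N-]` reacts with `C=C(C)C(OC)OC`, which bonds change, where on the path does the transition state lie, and how high is the barrier?

The reaction, with labels on the reacting atoms, is `C=C[N:2]=[N+:5]=[N-:3].COC(OC)[C:8](C)=[CH2:6]>>C=C[N:2]1[N:5]=[N:3][C@:8](C)(C(OC)OC)[CH2:6]1`. In the azide a chain of three nitrogens runs N2, N5, N3. N2 carries the vinyl group, N5 carries the formal positive charge, and the terminal N3 carries the formal negative charge. In the alkene C6 and C8 share the double bond. C6 is a bare methylene end with two hydrogens and no other group. C8 carries a methyl group and a carbon bearing two methoxy groups.

The product as drawn holds a five-membered ring, bonded in the order N2, N5, N3, C8, C6 and closing from C6 back to N2. Two bonds form, N2-C6 and N3-C8. N5 stands between the two nitrogen ends and is bonded to neither C6 nor C8 in the drawn product. N2-N5 drops to a single bond, and C6-C8 drops to a single bond. The vinyl group stays on N2, while the methyl group and the carbon with the methoxy groups stay on C8, which ends up with four single bonds.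

The step drawn here, read from left to right, is a 1,3-dipolar cycloaddition of an azide to an alkene.

Energies and bond orders come next. Here the level is B3LYP-D3(BJ)/def2-SVP in the gas phase, energies are told in electronic energy and a barrier is measured from the complex of the two partners, save where something else is named. The bond orders are of Wiberg's kind, in the IAO basis.

Along the path the atoms to look at are N2 with C6 and N3 with C8. Once 25% of the stretch of the path in which the bonds change lies behind, the electronic energy at B3LYP-D3(BJ)/def2-SVP in the gas phase has come to 16.7 kcal/mol above the complex of the two partners; N2-C6 measures 2.33 Å (bond order 0.15), N3-C8 measures 2.37 Å (0.15).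

Where does the transition state lie? 43% of the stretch of the path in which the bonds change lies before the transition state.

How high does it stand? The calculation gives a 19.0 kcal/mol barrier in electronic energy above the complex of the two partners at B3LYP-D3(BJ)/def2-SVP in the gas phase. Beside it stands a 23.8 kcal/mol barrier in electronic energy above the complex of the two partners at ωB97M-V/def2-TZVP//B3LYP-D3(BJ)/def2-SVP in the gas phase.

How far have the two forming bonds come at the transition state? At the transition state the two forming bonds stand, on average, at 33% of their change in bond order; under 40% counts as early and over 60% as late, so it is early; the per cent of the stretch measures something else, the place on the way. The path runs in one stage.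

Then N2-C6 and N3-C8 are the bonds to read again. Once 97% of the stretch of the path in which the bonds change lies behind, the electronic energy at B3LYP-D3(BJ)/def2-SVP in the gas phase has come to 11.3 kcal/mol below the complex of the two partners; N2-C6 measures 1.59 Å (bond order 0.90), N3-C8 measures 1.60 Å (0.89). The point at 97% of that stretch is not the path's end: its energy stands 11.3 kcal/mol above the minimum at the product end of the path. The step as a whole comes out at a -22.6 kcal/mol reaction energy in electronic energy between the minima at the two ends of the path at B3LYP-D3(BJ)/def2-SVP in the gas phase.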